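In `C[c:3]1[cH:4][cH:8]c(=O)o[cH:2]1.O=[N+]([O-])c1ccc([C:5]#[CH:6])cc1>>C[C:3]1=[CH:4][C@H:8]2C(=O)O[C@@H:2]1[CH:6]=[C:5]2c1ccc([N+](=O)[O-])cc1` the bonds to be made are C8-C5 and C2-C6. No bond is broken outright. As drawn, from left to right, this step is a Diels-Alder reaction of a 2-pyrone with an alkyne. The pyrone `C[c:3]1[cH:4][cH:8]c(=O)o[cH:2]1` is a six-membered ring of five carbons and one oxygen, and the ring runs from that oxygen through C2, C3, C4 and C8 to the carbonyl carbon, which is bonded back to the ring oxygen. C2 bears a hydrogen and is bonded to the ring oxygen. C3 bears the methyl group. C4 and C8 each bear a hydrogen, and C8 is bonded to the carbonyl carbon. Written with localised bonds, this ring has double bonds at C3-C2 and C8-C4, joined by the single bond C4-C3. The alkyne `[CH:6]#[C:5]c1ccc([N+](=O)[O-])cc1` has its triple bond between C5 and C6. C6 is the terminal carbon and bears a hydrogen, while C5 bears a phenyl ring with a nitro group in the para position. The new bond C8-C5 joins the ring carbon beside the carbonyl carbon to the alkyne carbon that bears the phenyl ring. The new bond C2-C6 joins the ring carbon beside the ring oxygen to the terminal alkyne carbon. C3-C2 and C8-C4 each drop to a single bond, C4-C3 rises to a double bond, and C5-C6 passes from a triple to a double bond. The product `C[C:3]1=[CH:4][C@H:8]2C(=O)O[C@@H:2]1[CH:6]=[C:5]2c1ccc([N+](=O)[O-])cc1` contains a new six-membered carbocycle, bridged between C8 and C2 by the ester group of the pyrone, and C8 and C2 are now its two bridgehead stereocentres. Geometries from B3LYP-D3(BJ)/def2-SVP; on them electronic energies in the gas phase, barriers from the separated molecules. Between M06-2X/def2-TZVP and ωB97M-V/def2-TZVP this step's barrier moves by -0.2 kcal/mol: from 22.5 kcal/mol to 22.3 kcal/mol. Among the 30 steps of its class computed alike the median move is -0.6 kcal/mol; between -1.0 kcal/mol and -0.2 kcal/mol lie eight of ten: this step lies at the upper edge of that span. A next step of this class computed alike: its barrier at M06-2X/def2-TZVP plus the class's median, give or take 0.4 kcal/mol, is what to expect at ωB97M-V/def2-TZVP: it held in eight of ten or more of these steps. This step's own sum, 21.9 kcal/mol, misses its barrier at ωB97M-V/def2-TZVP by 0.4 kcal/mol: within the allowance; with nothing added the two barriers lie 0.2 kcal/mol apart; this step is itself among the 30 steps counted.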